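A first look at `CS(=O)(=O)[N:8]=[N+:5]=[N-:9].Brc1ccc(C[C:7]#[CH:3])cc1>>CS(=O)(=O)[n:8]1[n:5][n:9][cH:3][c:7]1Cc1ccc(Br)cc1` meets an azide on a methanesulfonyl group and a terminal alkyne. The forecaster reasoned that the azide would act as a three-atom unit across N8, N5 and N9. The alkyne should serve as the two-atom component across C7 and C3. The step drawn here, read from left to right, is a 1,3-dipolar cycloaddition of an azide to an alkyne. Partner A is `CS(=O)(=O)[N:8]=[N+:5]=[N-:9]`, which bears N5, N8 and N9, and partner B is `[CH:3]#[C:7]Cc1ccc(Br)cc1`, which bears C3 and C7. Two bonds form, N8-C7 and N9-C3. The new ring of the product `CS(=O)(=O)[n:8]1[n:5][n:9][cH:3][c:7]1Cc1ccc(Br)cc1` has five atoms. In it N8 carries the methanesulfonyl group, C7 carries the bromobenzyl group and C3 carries a hydrogen.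

The forecaster argued that the methanesulfonyl group would draw electron density from the azide and lower its acceptor orbital. That should make the azide more reactive toward an alkyne with a weakly donating benzyl substituent. Joining two separate molecules should cost a good deal in free energy, and that cost would work against the gain. Placing the sulfonyl nitrogen next to the substituted carbon should add a further cost. The forecaster weighed these effects against each other to reach a figure for the barrier.

For the geometry, the forecaster mistook N9 for the most nucleophilic end, which in an azide is the substituted nitrogen, here N8, and reasoned that C3 was the most electrophilic end of the alkyne. On that reasoning, N9-C3 should be the shorter of the two contacts at the saddle point and N8-C7 the longer one. Both contacts should stay long beside the finished ring bonds. The azide and the alkyne should be bent only slightly. The saddle point would therefore sit early on the path.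

Now to the calculation. The path runs in one stage. The optimised saddle point has an N8-C7 distance of 2.24 Å at the transition state. The forecast of 2.35 Å for N8-C7 is 0.11 Å longer than the calculated value and counts as a hit. The second new contact comes out with an N9-C3 distance of 2.11 Å. The forecast of 2.15 Å for N9-C3 is 0.04 Å longer than the calculated value and counts as a hit. The finished ring has an N8-C7 distance of 1.38 Å at the product end of the path and an N9-C3 distance of 1.37 Å.

Distances alone leave open how far the bonding has come. Here by bond order is meant the Wiberg bond order in the IAO basis, by charge the IAO charge, at B3LYP-D3(BJ)/def2-SVP. The saddle point carries an N8-C7 bond order of 0.23 at the transition state and an N9-C3 bond order of 0.34. Within the two partners stand an N5-N9 bond order of 2.13 and a C7-C3 bond order of 2.52. N8-C7 has made 19% of its change in bond order, and N9-C3 has made 26% of its change in bond order. On average the two forming bonds stand at 22% of their change in bond order, with a synchronicity of 0.85 at the transition state. Concerning the position on the path, the blind forecast that the transition state would be early holds: the saddle point is early.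

The energies can now enter. For these, barriers are counted from the separated molecules; unless something else is named they are given in free energy (low modes after Grimme, 1 M), in the gas phase, at ωB97M-V/def2-TZVP//B3LYP-D3(BJ)/def2-SVP. The frontier orbitals come first, with the HOMO of partner B at -6.6 eV at B3LYP-D3(BJ)/def2-SVP and the LUMO of partner A at -2.1 eV at B3LYP-D3(BJ)/def2-SVP. The gap from the HOMO of partner A to the LUMO of partner B at B3LYP-D3(BJ)/def2-SVP, 7.5 eV, is larger than the gap from the HOMO of partner B to the LUMO of partner A at B3LYP-D3(BJ)/def2-SVP, 4.5 eV. Reshaping the two molecules is the next item: the electronic distortion energy of partner B at B3LYP-D3(BJ)/def2-SVP in the gas phase, 7.5 kcal/mol, is smaller than that of partner A, 23.2 kcal/mol. In the electronic balance of the saddle point, the 23.2 kcal/mol of electronic energy to distort partner A, the 7.5 kcal/mol of electronic energy to distort partner B and the electronic interaction energy of -23.6 kcal/mol between them add up to the barrier of 7.1 kcal/mol in electronic energy above the separated molecules at B3LYP-D3(BJ)/def2-SVP in the gas phase. Going from the gas phase to a conductor-like polarizable continuum model of toluene at B3LYP-D3(BJ)/def2-SVP, in electronic energy, raises the barrier, counted from the separated molecules, by 2.1 kcal/mol, and going from the gas phase to a conductor-like polarizable continuum model of acetonitrile at B3LYP-D3(BJ)/def2-SVP, in electronic energy, raises the barrier, counted from the separated molecules, by 3.8 kcal/mol. For the step as a whole the calculation has a reaction energy in free energy (low modes after Grimme, 1 M) between the separate, relaxed molecules of the two sides at ωB97M-V/def2-TZVP//B3LYP-D3(BJ)/def2-SVP in the gas phase that comes to -49.6 kcal/mol.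

The climb in free energy remains. Keeping the structures of the saddle point and of the minima on both sides as B3LYP-D3(BJ)/def2-SVP gave them, the barrier in free energy (low modes after Grimme, 1 M) above the separated molecules in the gas phase is 21.0 kcal/mol at B3LYP-D3(BJ)/def2-SVP, 21.4 kcal/mol at PBE0-D3(BJ)/def2-SVP, 26.1 kcal/mol at PBE0-D3(BJ)/def2-TZVP, 31.1 kcal/mol at ωB97X-D/def2-TZVP and 28.8 kcal/mol at ωB97M-V/def2-TZVP. The blind forecast of 27.0 kcal/mol for the barrier in free energy (low modes after Grimme, 1 M) above the separated molecules at ωB97M-V/def2-TZVP//B3LYP-D3(BJ)/def2-SVP in the gas phase lies 1.8 kcal/mol under the calculated value and counts as a hit.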